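Let us begin with what the forecaster has on the board and what it lacks. It has the drawn structures, the list of bonds that change, the method and the medium. It has no energy, no distance and no frequency from the calculation.

The reactant is `N#C[CH2:8]O[CH2:5]C#N`, an ether whose oxygen carries two methylene carbons, C5 and C8, each bearing a cyano group. With labels the step is `N#C[CH2:8]O[CH2:5]C#N>>[H][H].N#C[CH:5]=[O+][CH:8]=C=[N-]`. Reading it off the drawing, C8-H8 breaks, C5-H5 breaks, and H5-H8 forms, so dihydrogen leaves. The five reacting atoms, H8, C8, the oxygen, C5 and H5, close a ring at the saddle point. The heavy-atom chain stays joined. The other product, `N#CC=[O+]C=C=[N-]`, is drawn with a positive formal charge on oxygen and a negative one on a nitrogen.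

Now the reasoning from the structures alone. The forecaster reasoned that two strong bonds from carbon to hydrogen would have to give way while the new bond between the hydrogens would be only partly made. It thought that the oxygen lone pair and the cyano groups should ease the climb somewhat. The forecaster judged that a charge-separated product without any surrounding medium would be costly, and that this cost would decide the height of the barrier. From that cost it inferred a transition state that should look like the products. Both breaking bonds were expected to be stretched considerably. The forecaster expected C8-H8 to be slightly the longer of the two, because it pictured carbanion character at C8 developing ahead of the change on the C5 side.

We turn to the geometry that the calculation gives. At the start we have C8-H8 measuring 1.11 Å at the reactant end of the path and C5-H5 measuring 1.11 Å. The saddle point shows lengths of 0.88 Å for H5-H8 and 1.79 Å for C8-H8 and 1.79 Å for C5-H5 at the transition state. For the two breaking bonds set side by side, C8-H8 at the transition state, 1.79 Å, and C5-H5, 1.79 Å, are about the same. The free molecule at the far end has H5-H8 measuring 0.76 Å at the product end of the path. The stationary point carries a single imaginary frequency of 734i cm-1, and within that motion C8-H8 makes up 46% of the stretching of the three forming and breaking bonds in the imaginary mode, while C5-H5 makes up 46% of the stretching of the three forming and breaking bonds in the imaginary mode.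

How far has each bond gone? A word on terms: by bond order is meant the Wiberg bond order in the IAO basis, by charge the IAO charge, at B3LYP-D3(BJ)/def2-SVP. The calculation finds H5-H8 with a bond order of 0.69 at the transition state, beside C8-H8 with a bond order of 0.24. Across the set, on average the three forming and breaking bonds stand at 73% of their change in bond order. As for the sequence, at the transition state, H5-H8, C8-H8 and C5-H5 are about equally far along, and the path runs in one stage. The charges on the departing hydrogens are worth a glance as well: the calculation gives H8 with a charge of 0.15 e at the reactant end of the path and then H8 with a charge of 0.01 e at the transition state.

Only now do we need an energy, and the convention comes with it: the level is ωB97M-V/def2-TZVP//B3LYP-D3(BJ)/def2-SVP in the gas phase and the energies are given in electronic energy, unless something else is named; a barrier is counted from the minimum at the reactant end of the path. For the climb the calculation gives a barrier of 84.3 kcal/mol in electronic energy above the minimum at the reactant end of the path at ωB97M-V/def2-TZVP//B3LYP-D3(BJ)/def2-SVP in the gas phase. For the whole step it gives a reaction energy of 76.9 kcal/mol in electronic energy between the minima at the two ends of the path at ωB97M-V/def2-TZVP//B3LYP-D3(BJ)/def2-SVP in the gas phase.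

We go through the guesses one at a time. On the height of the climb, the blind forecast of 84.0 kcal/mol for the barrier in electronic energy above the minimum at the reactant end of the path at ωB97M-V/def2-TZVP//B3LYP-D3(BJ)/def2-SVP in the gas phase came out 0.3 kcal/mol too low, which counts as a hit. On the look of the saddle point, the blind forecast that the transition state would be late holds: this is a late transition state. On the bond at the carbon that ends in the cumulated chain, the blind forecast of 1.56 Å for C8-H8 at the transition state came out 0.23 Å too short. On its partner across the oxygen, the forecast of 1.48 Å for C5-H5 came out 0.31 Å too short.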